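`n1(C)n(-c2ccccc2)c(=O)[c:1](c1C)[NH:5][C:2](=[O:7])/[C:4]([C:3]#N)=C1\SC=C(N1c1ccccc1)c1ccc(Cl)cc1`

Rings first: a five-membered pyrazolone ring with a phenyl group and a methyl group on its nitrogens and a methyl group on carbon, and a second five-membered ring holding sulfur and nitrogen, with a phenyl group on that nitrogen and a para-chlorophenyl group on the neighbouring carbon. Phenyl rings aside, a chain joins these two: pyrazolone carbon C1 bonds to amide nitrogen N5, N5 bonds to carbonyl carbon C2, and C2 bonds to alkene carbon C4, which bears a nitrile and is doubly bonded to the sulfur ring. N5 also carries H5.

`n1(C)n(-c2ccccc2)c(=O)[c:1](c1C)[NH:5][C:2](=[O:7])/[C:4]([C:3]#N)=C1\SC=C(N1c1ccccc1)c1ccc(Cl)cc1`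

The moving part is C2-N5. No bond forms or breaks: this is a turn around the carbon-nitrogen bond of an N-aryl amide. H5 and C1 trade places: H5 is on the side of O7 at the outset, C1 at the finish.

The forecaster read C2-N5 as a secondary amide bond that would give up its partial double-bond character as the plane twisted, and took the start, with H5 beside O7, for the unusual cis form. It judged that O7 could keep a favourable contact with the ring sulfur in both forms, while the nitrile on C4 crowded the pyrazolone ring in the start and forced that ring to twist. That strain, it reasoned, would be relieved in the end form, with H5 near the nitrile and the pyrazolone carbonyl, and the end would therefore lie below the start. It placed the barrier well under that of a simple alkyl amide, as the nitrogen lone pair was shared with the electron-rich C1 and the alkene fed electron density into the carbonyl. Measuring from the higher cis form, it thought, took the barrier down further. At the saddle it pictured nitrogen pyramidalising and the lone pair leaving the carbonyl, which would stretch C2-N5 towards a single bond.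

The source of the structures and energies is a neural network potential named OrbMol v2. Energies first. Energies are gas-phase electronic energy, counted from the starting minimum, unless said otherwise. The path passes through a saddle point 18.2 kcal/mol above the start in electronic energy and costs 17.2 kcal/mol as the free energy of activation at 298 K (low modes treated after Grimme). The barrier is that of one starting conformer. The step ends 1.1 kcal/mol above its start in electronic energy. That leaves 17.1 kcal/mol in electronic energy for the reverse step. The free energy of the step at 298 K comes to 0.3 kcal/mol. The potential stands in for ωB97M-V/def2-TZVPD.

On to the atoms, beginning with the two groups on N5 as they swing past the carbonyl. The torsion angle O7-C2-N5-H5 moves from about -5° at the outset to 69° at the top and to about -165° at the finish. The dihedral angle O7-C2-N5-C1 passes from about -155° through -58° at the top to about -10°. At the top both groups on N5 lean toward O7, one on each face of the carbonyl plane. Now the axis and its nitrogen end. C2-N5 is 1.38 Å at the outset, 1.45 Å at the top and 1.37 Å at the finish. At the outset the total of the bond angles around N5 is 352°, at the top about 335°, at the finish 356°. Then the carbonyl and its alkene neighbour. C2-O7 measures 1.22 Å at the top, against 1.23 Å at the outset and 1.23 Å at the finish. At the outset C2-C4 is 1.46 Å, at the top 1.43 Å, at the finish 1.46 Å. The twist about C2-C4 (zero when flat) goes from about 20° at the outset to about 10° at the top and to about 0° at the finish. A turn about C1-N5 comes with the motion. Only one of the two ways over the top was computed.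

Time to score the forecast, one call at a time. The guess for the barrier in electronic energy, 13.0 kcal/mol, proved 5.2 kcal/mol too low. The guess for the end minus the start in electronic energy, -4.0 kcal/mol, turned out 5.1 kcal/mol too low. On the axis at the transition state the forecaster offered 1.43 Å, which is 0.02 Å too short.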